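`CC(=O)O/[CH:3]=[CH:5]/[C:1](C)=[CH2:4].N#C/[CH:8]=[CH:2]/Cl`

Notes to self on this cycloaddition. Bonds to make: C4-C8 forms and C3-C2 forms. Nothing breaks outright. Inside the diene `CC(=O)O/[CH:3]=[CH:5]/[C:1](C)=[CH2:4]`, C4-C1 drops to a single bond, C5-C3 drops to a single bond, and C1-C5 rises to a double bond. In the other partner, `N#C/[CH:8]=[CH:2]/Cl`, C8-C2 drops to a single bond. Whole thing written out: `CC(=O)O/[CH:3]=[CH:5]/[C:1](C)=[CH2:4].N#C/[CH:8]=[CH:2]/Cl>>CC(=O)O[C@H:3]1[CH:5]=[C:1](C)[CH2:4][C@H:8](C#N)[C@H:2]1Cl`.

Reading the labels so I do not mix them up again: C3 carries the acetoxy group, C1 carries the methyl group, C4 is the methylene end. On the alkene, C8 carries the cyano group and C2 carries the chlorine. The methylene end therefore joins the cyano-bearing carbon, and the acetoxy-bearing carbon joins the chlorine-bearing one. The product `CC(=O)O[C@H:3]1[CH:5]=[C:1](C)[CH2:4][C@H:8](C#N)[C@H:2]1Cl` is a cyclohexene with three stereocentres, at C3, C2 and C8.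

At the saddle point the reacting atoms form a ring of six atoms, and the approach is exo. The saddle point and the minima on both sides were optimised at B3LYP-D3(BJ)/def2-SVP; every other level below is a single point on those geometries.

Questions I want answered. How high is the barrier at the geometry's own level? What does each other level give for the same saddle point, and what is the shift against the starting level?

Convention before any energy: barriers are counted from the separated molecules; unless something else is named they are given in electronic energy, in the gas phase, at B3LYP-D3(BJ)/def2-SVP.

The geometry's own level yields a barrier of 12.9 kcal/mol in electronic energy above the separated molecules at B3LYP-D3(BJ)/def2-SVP in the gas phase. Across the step the same level has a -46.0 kcal/mol reaction energy in electronic energy between the separate, relaxed molecules of the two sides at B3LYP-D3(BJ)/def2-SVP in the gas phase.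

Now the three levels that share one functional name, going by basis set. The first of them gives a barrier of 15.4 kcal/mol in electronic energy above the separated molecules at M06-2X/6-31G(d)//B3LYP-D3(BJ)/def2-SVP in the gas phase. As for the shift, in electronic energy in the gas phase, the change from B3LYP-D3(BJ)/def2-SVP to M06-2X/6-31G(d)//B3LYP-D3(BJ)/def2-SVP raises the barrier, counted from the separated molecules, by 2.6 kcal/mol. Its value for the step as a whole is a -52.0 kcal/mol reaction energy in electronic energy between the separate, relaxed molecules of the two sides at M06-2X/6-31G(d)//B3LYP-D3(BJ)/def2-SVP in the gas phase.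

Next basis set: I get a barrier of 16.3 kcal/mol in electronic energy above the separated molecules at M06-2X/6-311+G(d,p)//B3LYP-D3(BJ)/def2-SVP in the gas phase. In electronic energy in the gas phase, the change from B3LYP-D3(BJ)/def2-SVP to M06-2X/6-311+G(d,p)//B3LYP-D3(BJ)/def2-SVP raises the barrier, counted from the separated molecules, by 3.4 kcal/mol. Alongside it stands a -49.5 kcal/mol reaction energy in electronic energy between the separate, relaxed molecules of the two sides at M06-2X/6-311+G(d,p)//B3LYP-D3(BJ)/def2-SVP in the gas phase.

Third basis set: here the result is a barrier of 19.3 kcal/mol in electronic energy above the separated molecules at M06-2X/def2-TZVP//B3LYP-D3(BJ)/def2-SVP in the gas phase. In electronic energy in the gas phase, the change from B3LYP-D3(BJ)/def2-SVP to M06-2X/def2-TZVP//B3LYP-D3(BJ)/def2-SVP raises the barrier, counted from the separated molecules, by 6.4 kcal/mol. The matching entry for the two sides is a -45.4 kcal/mol reaction energy in electronic energy between the separate, relaxed molecules of the two sides at M06-2X/def2-TZVP//B3LYP-D3(BJ)/def2-SVP in the gas phase.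

One more level remains to note, with a different functional name. It has a barrier of 19.0 kcal/mol in electronic energy above the separated molecules at ωB97X-D/6-311+G(d,p)//B3LYP-D3(BJ)/def2-SVP in the gas phase, with a -49.1 kcal/mol reaction energy in electronic energy between the separate, relaxed molecules of the two sides at ωB97X-D/6-311+G(d,p)//B3LYP-D3(BJ)/def2-SVP in the gas phase. For the notebook margin: in electronic energy in the gas phase, the change from B3LYP-D3(BJ)/def2-SVP to ωB97X-D/6-311+G(d,p)//B3LYP-D3(BJ)/def2-SVP raises the barrier, counted from the separated molecules, by 6.1 kcal/mol.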